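The bonds to be made and broken can be read from the atom labels of the step: `N#Cc1ccc([C:7]#[N+:2][N-:5][CH:8]=[CH2:6])cc1>>N#Cc1ccc([C:7]2=[N:2][N:5]=[CH:8][CH2:6]2)cc1`. As drawn, from left to right, this step is a 1,5-electrocyclisation of an N-vinyl nitrile imine.

One bond has to be made, C7-C6, and it is the only new connection in the drawing. No bond is broken outright; the other changes are changes of drawn bond order. C7-N2 is a triple bond in the reactant and a double bond in the product. N5-C8 is a single bond in the reactant and rises to a double bond. C8-C6 is the double bond of the vinyl group and drops to a single bond.

The reactant is an open chain of five labelled atoms: C7, N2, N5, C8 and C6. C7 carries a benzene ring and no hydrogen, and that ring has a cyano group at the para position. Ring and cyano group are unlabelled and are drawn the same on both sides. N2 bears the formal plus charge and N5 the formal minus charge, and the molecule is neutral overall. N5 has no hydrogen, and its neighbours are N2 and C8. C8 bears one hydrogen, and C6 is the methylene end of the chain, with two hydrogens.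

The product is a neutral five-membered ring made of C7, N2, N5, C8 and C6, with no formal charges left. Its new bond joins C7, still bearing the benzene ring, to the methylene carbon C6, which now stands between C7 and C8.

On geometries from B3LYP-D3(BJ)/def2-SVP throughout: electronic energies in the gas phase, with barriers from the reactant at its lowest located minimum. The barrier of this step: 18.8 kcal/mol at M06-2X/def2-TZVP; 13.7 kcal/mol at ωB97M-V/def2-TZVP; the move, -5.1 kcal/mol. Eight of ten of the 99 steps of its class computed alike show a move between -5.1 kcal/mol and -3.7 kcal/mol, with a median of -4.1 kcal/mol: this step lies at the lower edge of that span. Add the class's median to a barrier at M06-2X/def2-TZVP: in eight of ten or more of these steps the sum lay within 1.0 kcal/mol of the barrier at ωB97M-V/def2-TZVP; on a next step of the class allow for as much. For this step too the sum came within the allowance: 14.7 kcal/mol, 1.0 kcal/mol from its barrier at ωB97M-V/def2-TZVP; taken as it is, the barrier at M06-2X/def2-TZVP misses that at ωB97M-V/def2-TZVP by 5.1 kcal/mol; this step is one of the 99 steps counted.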